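`C[c:9]1o[c:5](C)[cH:6][cH:8]1.C1CC1[CH:7]=[S:2]`

Six atoms make up the ring in which the bonds change at the saddle point, C9, C8, C6, C5, S2 and C7, in the reaction `C[c:9]1o[c:5](C)[cH:6][cH:8]1.C1CC1[CH:7]=[S:2]>>C[C@@:9]12O[C@@:5](C)([CH:6]=[CH:8]1)[S:2][C@@H:7]2C1CC1`.

As drawn, from left to right, this step is a hetero-Diels-Alder reaction of a diene with a thiocarbonyl compound.

What are the two molecules? One is a furan, a ring of four carbons and one oxygen. C9 and C5 are the carbons bonded to that oxygen, and each bears a methyl group; C8 and C6 each bear a hydrogen. The other is a thioaldehyde, whose C7 carries a hydrogen and a cyclopropyl group and is doubly bonded to S2.

Which bonds change? Two bonds form: C9-C7 and C5-S2. C7-S2 drops to a single bond. Within the furan, C9-C8 and C6-C5 drop to single bonds, and C8-C6 rises to a double bond. The transition state is exo, with the cyclopropyl group as reference.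

What is new in the product? Its skeleton is bicyclic: the oxygen and the S2-C7 unit both span C9 and C5, and each of these two carbons now holds its methyl group, the oxygen and a new bond.

In this class two molecules meet at the saddle point; its barriers here are measured from the separated molecules, at B3LYP-D3(BJ)/def2-SVP, gas phase, on that level's own geometries and harmonic frequencies.

The energy that vibrations keep at absolute zero, the zero-point energy, differs between starting point and saddle point: that difference is added to the electronic barrier.

With zero-point energy the barrier of this step reads 8.9 kcal/mol, in electronic energy 7.5 kcal/mol: they differ by the correction, +1.4 kcal/mol.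

148 steps counted for the class: a median correction of +1.4 kcal/mol, four in five between +0.9 kcal/mol and +1.8 kcal/mol; this step's correction lies inside that range.

With 1.4 kcal/mol added, the electronic barrier met the barrier with zero-point energy within 0.5 kcal/mol in at least four of five counted steps; the same serves for a further step of the class.

On this step the rule predicts 8.9 kcal/mol, the calculation finds 8.9 kcal/mol, 0.0 kcal/mol away, inside the margin.

How often such an estimate holds was counted on some computed cases of the class; for further cases it may hold less often.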